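Which bonds have to be made and broken in `CCC[C:6](=O)[O:8]/[C:4](C)=[N:1]/CC>>CCC[C:6](=O)[N:1](CC)[C:4](C)=[O:8]`?

N1-C6 is the new bond, and O8-C6 is the bond that breaks. As drawn, from left to right, this step is a Mumm rearrangement.

There is one molecule on each side, and the two are isomers. On the left stands the open-chain molecule `CCC[C:6](=O)[O:8]/[C:4](C)=[N:1]/CC`. Its central carbon, C4, carries a methyl group, a double bond to N1 and a single bond to O8. N1 carries an ethyl group as its one other substituent. O8 bridges C4 and C6, the carbonyl carbon of a butanoyl group, and C6 also bears a doubly bonded oxygen and a propyl chain. On the right stands `CCC[C:6](=O)[N:1](CC)[C:4](C)=[O:8]`, an imide. C6 passes from O8 to N1. C4-O8 rises to a double bond, which makes C4 and its methyl group an acetyl group. C4-N1 drops to a single bond. N1 in the product has three carbon substituents: the ethyl group, the acetyl carbon C4 and the butanoyl carbon C6. Each of the two carbonyl carbons is bonded to N1, and neither nitrogen form bears a hydrogen.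

The two levels differ in how the energy is computed, not in the structures: the geometries are those of B3LYP-D3(BJ)/def2-SVP; the energies are electronic, in the gas phase; by reaction energy is meant the difference between the reactant and the product, each at its lowest located minimum. This step's reaction energy reads -18.9 kcal/mol at B3LYP-D3(BJ)/def2-SVP and -16.0 kcal/mol at B3LYP-D3(BJ)/def2-TZVP: the reaction energy shifts by +2.9 kcal/mol. Over 155 counted steps of this class, shifts run from +1.2 kcal/mol to +2.9 kcal/mol in eight cases of ten, with a median of +2.1 kcal/mol; among those counted, this step lies at the upper end of that span. Given a further step of the class, add 2.1 kcal/mol to the value at B3LYP-D3(BJ)/def2-SVP, and the result estimates that step's reaction energy at B3LYP-D3(BJ)/def2-TZVP, give or take 0.9 kcal/mol, that span's farthest reach from its median; that margin is on the change of level alone. On this step: -18.9 kcal/mol plus 2.1 kcal/mol gives -16.8 kcal/mol; at B3LYP-D3(BJ)/def2-TZVP the calculation gives -16.0 kcal/mol, a gap of 0.8 kcal/mol, inside the margin; the rule aside, 2.9 kcal/mol separates the value at B3LYP-D3(BJ)/def2-SVP from the value at B3LYP-D3(BJ)/def2-TZVP.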